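Which bonds change in `C[C@@:6](O)([O:5]O)[CH:9](O)[OH:2]>>C[C:6](O)([OH:2])[C@H:9](O)[O:5]O`, and how far does the computed barrier of this step depend on the kind of calculation, here and on a next step of its class?

The bonds to be made are C6-O2 and C9-O5, the bonds to be broken C6-O5 and C9-O2. The class of this step gathers steps that start from one molecule, drawn from two public data sets and recomputed alike, in each of which, as here, two carbon-oxygen bonds form and two carbon-oxygen bonds break. Of a structure only the changing bonds, and which of them have an atom in common, decide on membership; 9 non-hydrogen atoms is the largest member's size.

The reactant `C[C@@:6](O)([O:5]O)[CH:9](O)[OH:2]` is a chain of three carbons: a methyl carbon, then C6, then C9. C6 carries the methyl group, a hydroxyl group and a hydroperoxy group attached through O5, and it is a stereocentre as drawn. The outer oxygen of that hydroperoxy group, bonded to O5, carries a hydrogen. C9, the chain end, carries one hydrogen and two hydroxyl groups, and O2 is the oxygen of one of them. The two reacting carbons are neighbours, and O5 and O2 start on different carbons. At the saddle point C6, O2, C9 and O5 form a ring of four atoms. In the product `C[C:6](O)([OH:2])[C@H:9](O)[O:5]O` the new bonds C6-O2 and C9-O5 give C6 two hydroxyl groups beside its methyl group, and give C9 the hydroperoxy group, now attached through O5, beside its remaining hydroxyl group and hydrogen; the stereocentre as drawn is now C9.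

Electronic energies in the gas phase, barriers from the minimum at the reactant end of the path; both levels on geometries from B3LYP-D3(BJ)/def2-SVP. Between M06-2X/def2-TZVP and ωB97M-V/def2-TZVP this step's barrier moves by -4.5 kcal/mol: from 77.2 kcal/mol to 72.7 kcal/mol. For that change the class's median is -5.4 kcal/mol over 127 steps computed alike; eight of ten lie between -6.3 kcal/mol and -3.8 kcal/mol; this step lies inside that span. What carries over to a next step computed alike is the barrier at M06-2X/def2-TZVP plus the class's median, with an allowance of 1.6 kcal/mol, as an estimate of the barrier at ωB97M-V/def2-TZVP: it held in eight of ten or more of these steps. If nothing is added, this step's barrier at M06-2X/def2-TZVP is 4.5 kcal/mol off the one at ωB97M-V/def2-TZVP; the sum with the median, 71.8 kcal/mol, is 0.9 kcal/mol off, within the allowance. This step is itself among the 127 steps counted.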